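Next to the reacting atoms, the drawing `O=[C:6]1[C@H:2]2[CH:9]=[C:5](C(F)(F)F)[C@@H:4]([O:8]1)[C:10](c1cccs1)=[CH:11]2>>O=[C:6]=[O:8].FC(F)(F)[c:5]1[cH:9][cH:2][cH:11][c:10](-c2cccs2)[cH:4]1` carries a trifluoromethyl group on C5 and a thiophene ring on C10, joined through the ring carbon beside sulfur.

As drawn, from left to right, this step is a retro-Diels-Alder loss of carbon dioxide from the bicyclic adduct of a 2-pyrone and an alkyne.

What is the molecule on the left? `O=[C:6]1[O:8][C@H:4]2[C:10](c3cccs3)=[CH:11][C@@H:2]1[CH:9]=[C:5]2C(F)(F)F` is a bicycle with two bridgehead carbons, C2 and C4, each bearing one hydrogen. Three bridges link them. One runs through C9 and C5, which share a double bond, and one through C11 and C10, which also share a double bond. The third is a cyclic ester link: the carbonyl carbon C6 is bonded to C2, and the ring oxygen O8 is bonded to C4.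

What stands on the right? There are two molecules: `O=[C:6]=[O:8]`, carbon dioxide, which holds C6 and O8, and `FC(F)(F)[c:5]1[cH:9][cH:2][cH:11][c:10](-c2cccs2)[cH:4]1`, a benzene ring made from the all-carbon six-membered ring of the bicycle. Its two groups stand meta to each other, with C4 between them.

Which bonds are gone, and which are new? C2-C6 breaks and C4-O8 breaks. No bond on the right joins two atoms that were unbonded on the left.

Which bonds change in kind? O8-C6 rises to a double bond, beside the carbonyl bond that C6 already has. C2-C9, C2-C11, C5-C4 and C4-C10, drawn single on the left, gain double-bond character in the benzene ring. C9-C5 and C11-C10, drawn double on the left, are ring bonds of that benzene.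

What stands beside the bridgeheads? C5 and C10 flank C4 and carry the two groups, while C9 and C11 flank C2 and carry hydrogen alone.

The two levels differ in how the energy is computed, not in the structures: the geometries are those of B3LYP-D3(BJ)/def2-SVP; by reaction energy is meant the difference between the separate, relaxed molecules of the two sides; all energies are electronic energies in the gas phase. This step's reaction energy reads -46.1 kcal/mol at B3LYP-D3(BJ)/def2-SVP and -51.4 kcal/mol at B3LYP-D3(BJ)/def2-TZVP, a shift of -5.3 kcal/mol. Within the class, over 367 counted steps, the same change of level shifts the reaction energy by -5.2 kcal/mol in the median, by -6.1 kcal/mol to -4.8 kcal/mol in eight of ten; this step, one of those counted, lies inside that span. On a further step of the class, its reaction energy at B3LYP-D3(BJ)/def2-SVP less 5.2 kcal/mol stands for the one at B3LYP-D3(BJ)/def2-TZVP, allowing 0.9 kcal/mol, that span's farthest reach from its median; the margin tells how well the one level can stand in for the other in this class, not how accurate either is. Worked on this step, -46.1 kcal/mol less 5.2 kcal/mol makes -51.3 kcal/mol, where B3LYP-D3(BJ)/def2-TZVP gives -51.4 kcal/mol, 0.1 kcal/mol away, inside the margin. With the geometries unchanged, a better level, ωB97M-V/def2-TZVP, gives this step a reaction energy of -43.0 kcal/mol.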